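Question: how does `C[C@H:4]1C[N:9]1[CH3:8]` lose dihydrogen to give `[CH2-][N+]1=C(C)C1` and `[H][H]`, how high is the barrier, and where on the path do the bonds change?

The reactant is a three-membered ring of two carbons and the nitrogen N9. The ring carbon C4 carries a methyl group and the hydrogen H4. N9 carries the methyl carbon C8, and H8 is one of the hydrogens on C8. C4 and C8 are both bonded to N9, so the two hydrogens that leave are separated by three heavy atoms. In labelled form the step is `C[C@H:4]1C[N:9]1[CH3:8]>>C[C:4]1=[N+:9]([CH2-:8])C1.[H][H]`. As drawn, C4-H4 breaks, C8-H8 breaks, and H4-H8 forms. The heavy-atom product is drawn with a formal positive charge on N9 and a formal negative charge on C8, and the ring is kept.

From the structures alone the forecaster reasoned that H4 would leave C4 with hydride character and that H8 would leave C8 with proton character. It reasoned that the leaving H4 would have to reach over to H8 while C8 still kept H8. The forecaster thought that a negative charge on C8 would be unfavourable until the positive centre next to it was present, so the release of H8 from C8 was expected to come at the end. The forecaster concluded that the H4-H8 contact would change ahead of C8-H8, and it pictured a departure of H4 followed by a release of H8 over one saddle, a path in two stages. The forecaster judged that an unassisted loss of dihydrogen from saturated carbons should be costly. It reasoned that the charge-separated product would lie high, so the transition state was expected to be late and the barrier was expected to be very high.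

Now the path itself, from the reactant end to the product end. On the conventions, what follows is electronic energy at B3LYP-D3(BJ)/def2-SVP in the gas phase wherever nothing else is named, with each barrier counted from the minimum at the reactant end of the path, and the charges are IAO charges and the bond orders are of Wiberg's kind, in the IAO basis.

The place to look at the start is the group of four atoms C4, H4, H8 and C8, with the two hydrogens between the two carbons: at 24% of the stretch of the path in which the bonds change the electronic energy at B3LYP-D3(BJ)/def2-SVP in the gas phase is 67.6 kcal/mol above the minimum at the reactant end of the path, with H4-H8 at 1.20 Å (bond order 0.27), C8-H8 at 1.59 Å (0.64), C4-H4 at 1.42 Å (0.65).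

Next comes the top of the profile. The calculation finds an 81.1 kcal/mol barrier in electronic energy above the minimum at the reactant end of the path at B3LYP-D3(BJ)/def2-SVP in the gas phase. A single-point energy on the same geometries yields a 90.2 kcal/mol barrier in electronic energy above the minimum at the reactant end of the path at ωB97M-V/def2-TZVP//B3LYP-D3(BJ)/def2-SVP in the gas phase. On the height of the climb, the blind forecast of 92.0 kcal/mol for the barrier in electronic energy above the minimum at the reactant end of the path at B3LYP-D3(BJ)/def2-SVP in the gas phase came out 10.9 kcal/mol too high. The blind forecast that the transition state would be late holds: judged by how far the bond changes have come, the transition state is late.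

What remains to look at is the dihydrogen fragment and its distance from the two carbons near the end of the stretch: at 97% of the stretch of the path in which the bonds change the electronic energy at B3LYP-D3(BJ)/def2-SVP in the gas phase is 75.3 kcal/mol above the minimum at the reactant end of the path, with H4-H8 at 0.78 Å (bond order 0.92), C8-H8 at 2.37 Å (0.06), C4-H4 at 2.17 Å (0.06).

Do the bonds change one by one? For the ring carbon's hydrogen the computed path says that along the path C4-H4 and H4-H8 change together. Turning to the methyl side: the blind forecast that H4-H8 would change before C8-H8 along the path has the bond orders leaning against it: early in the stretch they put C8-H8 slightly ahead, though not by enough on every measure for a firm call. As for the form of the profile, the forecast that the path would run in two stages does not hold: the path has a single stage.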